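`CC[N+:9](=[CH2:7])[O-:6].COC(=O)CC[C:3]#[CH:4]`

Take the ring of reacting atoms at the saddle point: five atoms, C7, N9, O6, C3 and C4, and here is the reaction that brings them into it: `CC[N+:9](=[CH2:7])[O-:6].COC(=O)CC[C:3]#[CH:4]>>CC[N:9]1[CH2:7][CH:4]=[C:3](CCC(=O)OC)[O:6]1`. As drawn, from left to right, this step is a 1,3-dipolar cycloaddition of a nitrone to an alkyne.

Read the left side with me. In `CC[N+:9](=[CH2:7])[O-:6]` the methylene carbon C7 is double-bonded to N9, which also carries the ethyl group and the oxygen O6; N9 has the formal plus charge and O6 the formal minus. In `COC(=O)CC[C:3]#[CH:4]` the triple bond runs between C4, which bears a hydrogen, and C3, which bears the chain ending in the methyl ester group. What has to happen on the way to `CC[N:9]1[CH2:7][CH:4]=[C:3](CCC(=O)OC)[O:6]1`? Two bonds form: C7-C4 and O6-C3. C7-N9 drops to a single bond, and C4-C3, drawn triple on the left, is drawn double on the right.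

Now keep two questions in mind. How high is the barrier to all this, and how far does that number differ from level to level? The saddle point and the minima on both sides were optimised at B3LYP-D3(BJ)/def2-SVP in the gas phase, the geometry's own level. Every other level you meet today is a single point on those structures.

What follows is electronic energy at B3LYP-D3(BJ)/def2-SVP in the gas phase, with each barrier counted from the separated molecules, wherever nothing else is named. The calculation finds a 2.9 kcal/mol barrier above the separated molecules, in electronic energy at B3LYP-D3(BJ)/def2-SVP in the gas phase. What do the other levels give? Start with a 12.1 kcal/mol barrier above the separated molecules, in electronic energy at B3LYP/6-31G(d)//B3LYP-D3(BJ)/def2-SVP in the gas phase. Then comes a 2.5 kcal/mol barrier above the separated molecules, in electronic energy at PBE0-D3(BJ)/def2-SVP//B3LYP-D3(BJ)/def2-SVP in the gas phase. Turning to the next name, you read an 8.9 kcal/mol barrier above the separated molecules, in electronic energy at M06-2X/6-311+G(d,p)//B3LYP-D3(BJ)/def2-SVP in the gas phase. Finally, there is an 11.1 kcal/mol barrier above the separated molecules, in electronic energy at M06-2X/def2-TZVP//B3LYP-D3(BJ)/def2-SVP in the gas phase.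

And the far end of the path, where the product lies? Here the geometry's own level gives a reaction energy that comes to -53.5 kcal/mol between the separate, relaxed molecules of the two sides, in electronic energy at B3LYP-D3(BJ)/def2-SVP in the gas phase. Take the same sequence of names again, beginning with a reaction energy that comes to -47.3 kcal/mol between the separate, relaxed molecules of the two sides, in electronic energy at B3LYP/6-31G(d)//B3LYP-D3(BJ)/def2-SVP in the gas phase. The next entry is a reaction energy that comes to -60.5 kcal/mol between the separate, relaxed molecules of the two sides, in electronic energy at PBE0-D3(BJ)/def2-SVP//B3LYP-D3(BJ)/def2-SVP in the gas phase. After it you have a reaction energy that comes to -51.4 kcal/mol between the separate, relaxed molecules of the two sides, in electronic energy at M06-2X/6-311+G(d,p)//B3LYP-D3(BJ)/def2-SVP in the gas phase. The sequence closes with a reaction energy that comes to -49.8 kcal/mol between the separate, relaxed molecules of the two sides, in electronic energy at M06-2X/def2-TZVP//B3LYP-D3(BJ)/def2-SVP in the gas phase.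

Back to the barrier, then, and to the second question: how far does each level stand from the geometry's own? Keep the same sequence. Going from B3LYP-D3(BJ)/def2-SVP to B3LYP/6-31G(d)//B3LYP-D3(BJ)/def2-SVP, in electronic energy in the gas phase, raises the barrier, counted from the separated molecules, by 9.2 kcal/mol. What about the next one? Going from B3LYP-D3(BJ)/def2-SVP to PBE0-D3(BJ)/def2-SVP//B3LYP-D3(BJ)/def2-SVP, in electronic energy in the gas phase, moves the barrier, counted from the separated molecules, by 0.4 kcal/mol: the two values count as about the same. Then, going from B3LYP-D3(BJ)/def2-SVP to M06-2X/6-311+G(d,p)//B3LYP-D3(BJ)/def2-SVP, in electronic energy in the gas phase, raises the barrier, counted from the separated molecules, by 6.0 kcal/mol. And finally, going from B3LYP-D3(BJ)/def2-SVP to M06-2X/def2-TZVP//B3LYP-D3(BJ)/def2-SVP, in electronic energy in the gas phase, raises the barrier, counted from the separated molecules, by 8.2 kcal/mol.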